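What can I read straight off the drawing? I start with `C[S:4]Cc1ccco1`. S4 carries a methyl group and a methylene group. That methylene is joined to a furan ring. The ring has five atoms, one of them oxygen. S4 has no formal charge here.

Next comes `CC(C)[CH2:8][Br:7]`. C8 is a primary carbon and carries Br7. Its neighbouring carbon carries two methyl groups, so the branch stands right beside C8.

I write the whole step down: `C[S:4]Cc1ccco1.CC(C)[CH2:8][Br:7]>>CC(C)[CH2:8][S@@+:4](C)Cc1ccco1.[Br-:7]`. The step drawn here, read from left to right, is a bimolecular alkylation of a sulfide by an alkyl halide to a sulfonium salt. One bond forms and one breaks. S4-C8 forms. C8-Br7 breaks. On the right side S4 has a formal positive charge, and bromide stands as an anion.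

The forecaster reasoned that S4 would be a moderate nucleophile. It expected the furan ring to have a small influence on that. It expected the branching next to C8 to raise the barrier. It thought the polar medium should lower the barrier. It guessed a value for the barrier from those influences. The forecaster reasoned that the path would run in one stage over a single saddle. It reasoned that charge must build up from neutral partners, so the transition state should lie late. It expected C8-Br7 to change before S4-C8.

Now I fix my terms. Energies are given in electronic energy at B3LYP-D3(BJ)/ma-def2-SVP (with p functions on hydrogen) in a conductor-like polarizable continuum model of acetonitrile, unless something else is named, and a barrier is counted from the complex of the two partners; the geometries were optimised in that medium too. By bond order is meant the Wiberg bond order in the IAO basis.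

The atoms to watch are S4, C8 and Br7. 25% into the stretch of the path in which the bonds change, the electronic energy at B3LYP-D3(BJ)/ma-def2-SVP (with p functions on hydrogen) in a conductor-like polarizable continuum model of acetonitrile stands at 15.1 kcal/mol above the complex of the two partners; S4-C8 is 2.83 Å long (bond order 0.13), C8-Br7 is 2.34 Å long (0.71).

Where does the transition state lie? The transition state comes at 46% of the stretch of the path in which the bonds change. As to the position, the blind forecast that the transition state would be late does not hold: judged by how far the bond changes have come at the transition state, 43% on average (under 40% early, over 60% late), the transition state is central; the per cent of the stretch says where it lies on the way, which is another measure.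

Now I take the two bonds by label. S4-C8 reaches half of its change at 59% of the stretch of the path in which the bonds change. C8-Br7 reaches half of its change at 44% of that stretch. On the sequence, the blind forecast that C8-Br7 would change before S4-C8 along the path has the numbers leaning for it: they put C8-Br7 ahead, though not by enough on every measure for a firm call. The forecast that the path would run in one stage holds: the path runs in one stage.

How high is the saddle? The calculation gives a 24.1 kcal/mol barrier in electronic energy above the complex of the two partners at ωB97M-V/def2-TZVP//B3LYP-D3(BJ)/ma-def2-SVP (with p functions on hydrogen) in a conductor-like polarizable continuum model of acetonitrile. Beside it stands a 17.7 kcal/mol barrier in electronic energy above the complex of the two partners at B3LYP-D3(BJ)/ma-def2-SVP (with p functions on hydrogen) in a conductor-like polarizable continuum model of acetonitrile. The blind forecast of 23.0 kcal/mol for the barrier in electronic energy above the complex of the two partners at B3LYP-D3(BJ)/ma-def2-SVP (with p functions on hydrogen) in a conductor-like polarizable continuum model of acetonitrile was 5.3 kcal/mol too high.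

I look at S4-C8 and C8-Br7 once more. 100% into the stretch of the path in which the bonds change, the electronic energy at B3LYP-D3(BJ)/ma-def2-SVP (with p functions on hydrogen) in a conductor-like polarizable continuum model of acetonitrile stands at 1.2 kcal/mol above the complex of the two partners; S4-C8 is 1.97 Å long (bond order 0.88), C8-Br7 is 3.08 Å long (0.04). The point at 100% of that stretch is not the path's end: its energy stands 7.2 kcal/mol above the minimum at the product end of the path. Last comes a reaction energy of -6.0 kcal/mol in electronic energy between the minima at the two ends of the path at B3LYP-D3(BJ)/ma-def2-SVP (with p functions on hydrogen) in a conductor-like polarizable continuum model of acetonitrile.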